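When `CC(=O)/[CH:8]=[CH:5]/[CH:3]=[CH2:7]` meets `Fc1cc(F)cc([CH:6]=[O:1])c1`, which end of the diene takes the aldehyde carbon C6, and which takes the oxygen O1?

Start with the atoms. The diene runs C8, C5, C3, C7: C7 is the methylene end, and C8 carries the acetyl group. The aldehyde brings its carbon C6, bonded to the difluorophenyl ring, and its oxygen O1. Two bonds form between these molecules, and two pairings of the atoms are open.

In one pairing, named meta, C7-C6 and C8-O1 form: `CC(=O)/[CH:8]=[CH:5]/[CH:3]=[CH2:7].Fc1cc(F)cc([CH:6]=[O:1])c1>>CC(=O)[C@@H:8]1[CH:5]=[CH:3][CH2:7][C@H:6](c2cc(F)cc(F)c2)[O:1]1`. O1 ends up between C8 and C6 in a new six-membered ring. In the other pairing, named ortho, C8-C6 and C7-O1 form: `CC(=O)/[CH:8]=[CH:5]/[CH:3]=[CH2:7].Fc1cc(F)cc([CH:6]=[O:1])c1>>CC(=O)[C@H:8]1[CH:5]=[CH:3][CH2:7][O:1][C@H:6]1c1cc(F)cc(F)c1`. Here C8 and C6 end up bonded to each other in the six-membered ring. In either pairing C3-C5 rises to a double bond, while C7-C3, C5-C8 and C6-O1 each drop to a single bond.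

Does each pairing come in one form only? Each comes in two, endo and exo, and the products as drawn differ in configuration: endo meta gives `CC(=O)[C@@H:8]1[CH:5]=[CH:3][CH2:7][C@H:6](c2cc(F)cc(F)c2)[O:1]1`, exo meta `CC(=O)[C@@H:8]1[CH:5]=[CH:3][CH2:7][C@@H:6](c2cc(F)cc(F)c2)[O:1]1`, endo ortho `CC(=O)[C@H:8]1[CH:5]=[CH:3][CH2:7][O:1][C@H:6]1c1cc(F)cc(F)c1` and exo ortho `CC(=O)[C@@H:8]1[CH:5]=[CH:3][CH2:7][O:1][C@H:6]1c1cc(F)cc(F)c1`. In all four transition states the reacting atoms form a ring of six atoms. All four are s-cis as well: the non-reacting carbonyl group on C8 has its oxygen on the same side of its bond to C8 as the double bond C5-C8.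

How far have the new bonds come in the meta pairing? By bond order is meant the Wiberg bond order in the IAO basis, at B3LYP-D3(BJ)/def2-SVP. One optimised structure has lengths of 2.00 Å for C7-C6 and 2.02 Å for C8-O1 at the transition state of the endo meta path, alongside a synchronicity of 0.86 at the transition state of the endo meta path. The two forming bonds have made 45% of their change in bond order on average at the transition state of the endo meta path. Its exo partner shows lengths of 2.03 Å for C7-C6 and 2.00 Å for C8-O1 at the transition state of the exo meta path, alongside a synchronicity of 0.89 at the transition state of the exo meta path. The two forming bonds have made 45% of their change in bond order on average at the transition state of the exo meta path.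

And where C8 meets C6 and C7 meets O1, how far have the new bonds come? The endo form has lengths of 2.21 Å for C8-C6 and 1.84 Å for C7-O1 at the transition state of the endo ortho path, alongside a synchronicity of 0.85 at the transition state of the endo ortho path. The two forming bonds have made 44% of their change in bond order on average at the transition state of the endo ortho path. The exo form comes to lengths of 2.22 Å for C8-C6 and 1.86 Å for C7-O1 at the transition state of the exo ortho path, alongside a synchronicity of 0.86 at the transition state of the exo ortho path. The two forming bonds have made 43% of their change in bond order on average at the transition state of the exo ortho path.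

Where on the path do these saddle points stand? The transition state is central in all four paths.

How high is each barrier? Here the level is ωB97M-V/def2-TZVP//B3LYP-D3(BJ)/def2-SVP in the gas phase, energies are told in electronic energy and a barrier is measured from the separated molecules, save where something else is named. Path by path, the calculation gives a barrier of 24.0 kcal/mol in electronic energy above the separated molecules at ωB97M-V/def2-TZVP//B3LYP-D3(BJ)/def2-SVP in the gas phase on the endo meta path. Next stands a barrier of 22.9 kcal/mol in electronic energy above the separated molecules at ωB97M-V/def2-TZVP//B3LYP-D3(BJ)/def2-SVP in the gas phase on the endo ortho path. Its exo partner shows a barrier of 23.6 kcal/mol in electronic energy above the separated molecules at ωB97M-V/def2-TZVP//B3LYP-D3(BJ)/def2-SVP in the gas phase on the exo ortho path. The remaining path has a barrier of 26.1 kcal/mol in electronic energy above the separated molecules at ωB97M-V/def2-TZVP//B3LYP-D3(BJ)/def2-SVP in the gas phase on the exo meta path.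

Can the two ortho paths be told apart? The barrier in electronic energy above the separated molecules at ωB97M-V/def2-TZVP//B3LYP-D3(BJ)/def2-SVP in the gas phase of the exo ortho path and that of the endo ortho path lie 0.7 kcal/mol apart, which counts as about the same. The endo ortho path and the exo ortho path lie too close to name a winner.

What does a change of pairing do within the endo forms? Going from the endo ortho path to the endo meta path raises the barrier in electronic energy above the separated molecules at ωB97M-V/def2-TZVP//B3LYP-D3(BJ)/def2-SVP in the gas phase by 1.1 kcal/mol, from 22.9 kcal/mol to 24.0 kcal/mol. And how does the endo meta path stand beside the exo ortho path? The barrier in electronic energy above the separated molecules at ωB97M-V/def2-TZVP//B3LYP-D3(BJ)/def2-SVP in the gas phase on the endo meta path, 24.0 kcal/mol, and that on the exo ortho path, 23.6 kcal/mol, are about the same.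

What of the exo meta path? Going from the exo meta path to the endo ortho path lowers the barrier in electronic energy above the separated molecules at ωB97M-V/def2-TZVP//B3LYP-D3(BJ)/def2-SVP in the gas phase by 3.2 kcal/mol, from 26.1 kcal/mol to 22.9 kcal/mol. The highest barrier in electronic energy above the separated molecules at ωB97M-V/def2-TZVP//B3LYP-D3(BJ)/def2-SVP in the gas phase in the series is 26.1 kcal/mol, on the exo meta path. How wide is the spread over all four? The calculation finds a range of 3.2 kcal/mol between the lowest and the highest value of the barrier in electronic energy above the separated molecules at ωB97M-V/def2-TZVP//B3LYP-D3(BJ)/def2-SVP in the gas phase in the series.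

How do the two sides of each reaction compare? Two of the paths show a reaction energy on the endo meta path of -24.1 kcal/mol in electronic energy between the separate, relaxed molecules of the two sides at ωB97M-V/def2-TZVP//B3LYP-D3(BJ)/def2-SVP in the gas phase and a reaction energy on the endo ortho path of -22.3 kcal/mol in electronic energy between the separate, relaxed molecules of the two sides at ωB97M-V/def2-TZVP//B3LYP-D3(BJ)/def2-SVP in the gas phase. The other two show a reaction energy on the exo ortho path of -22.5 kcal/mol in electronic energy between the separate, relaxed molecules of the two sides at ωB97M-V/def2-TZVP//B3LYP-D3(BJ)/def2-SVP in the gas phase and a reaction energy on the exo meta path of -23.4 kcal/mol in electronic energy between the separate, relaxed molecules of the two sides at ωB97M-V/def2-TZVP//B3LYP-D3(BJ)/def2-SVP in the gas phase.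

What do the barriers look like with the method that produced the geometries? Two of them come to a barrier of 19.4 kcal/mol in electronic energy above the separated molecules at B3LYP-D3(BJ)/def2-SVP in the gas phase on the endo meta path and a barrier of 17.5 kcal/mol in electronic energy above the separated molecules at B3LYP-D3(BJ)/def2-SVP in the gas phase on the endo ortho path. The other two come to a barrier of 18.0 kcal/mol in electronic energy above the separated molecules at B3LYP-D3(BJ)/def2-SVP in the gas phase on the exo ortho path and a barrier of 21.6 kcal/mol in electronic energy above the separated molecules at B3LYP-D3(BJ)/def2-SVP in the gas phase on the exo meta path.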